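Which bonds change in the step `CC(=O)[C:3]1=[CH:5][CH2:4][O:8][S@:9](=O)[CH2:6]1>>CC(=O)[C:3]([CH:5]=[CH2:4])=[CH2:6].O=[S:9]=[O:8]`, and what barrier belongs to it? As drawn, the acetyl group sits on C3, and C3 is joined by the only carbon-carbon double bond of the ring to C5, which carries one hydrogen. On its other side C3 is bonded to the methylene carbon C6, which is bonded to S9. On its other side C5 is bonded to the methylene carbon C4, which is bonded to O8. S9 is a stereocentre: it bears C6, O8 and a doubly bonded oxygen outside the ring. The ring of `CC(=O)[C:3]1=[CH:5][CH2:4][O:8][S@:9](=O)[CH2:6]1` has six members: C3, C5, C4, O8, S9 and C6.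

The step drawn here, read from left to right, is a retro-hetero-Diels-Alder loss of sulfur dioxide from a sultine to a diene.

Two bonds of the ring break, and both lie at the methylene carbons: C6-S9 breaks, and C4-O8 breaks. C6-C3 rises to a double bond, and so does C5-C4. O8-S9 also rises to a double bond, and C3-C5 drops to a single bond. No bond to hydrogen changes, and the bonds of the acetyl group stay as drawn. The new diene `[CH2:4]=[CH:5][C:3](=[CH2:6])C(C)=O` is an open chain with two methylene ends, C6 and C4, each bearing two hydrogens and no bond to a heteroatom, and C3 keeps its acetyl group. In `O=[S:9]=[O:8]`, S9 bears only its two oxygens, O8 and the unlabelled one, each doubly bonded, and the stereocentre is gone.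

On geometries from B3LYP-D3(BJ)/def2-SVP throughout: electronic energies in the gas phase, with barriers from the reactant at its lowest located minimum. This step's barrier is 23.8 kcal/mol at B3LYP-D3(BJ)/def2-SVP and 19.2 kcal/mol at B3LYP-D3(BJ)/def2-TZVP: it moves by -4.6 kcal/mol. Eight of ten of the 78 steps of its class computed alike show a move between -5.3 kcal/mol and -3.2 kcal/mol, with a median of -4.6 kcal/mol: this step lies inside that span. For a next step of this class computed alike: add the class's median to the barrier at B3LYP-D3(BJ)/def2-SVP and allow for 1.4 kcal/mol: so near the sum came to the barrier at B3LYP-D3(BJ)/def2-TZVP in eight of ten or more of these steps. For this step too the sum came within the allowance: 19.2 kcal/mol, 0.0 kcal/mol from its barrier at B3LYP-D3(BJ)/def2-TZVP.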